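A: What happens to this molecule in the step drawn here, and what does it cost?

B: Which bonds change in this step, and where between reactant and product does the transition state lie? Start from the drawing: `O=C[C:8](=[CH2:1])[CH2:4][O:7][S@@:3](=O)c1ccccc1>>O=C[C:8]([CH2:1][S:3](=O)(c1ccccc1)=[O:7])=[CH2:4]`.

The step drawn here, read from left to right, is a [2,3] rearrangement of an allyl sulfinate to an allyl sulfone.

Read the two sides atom by atom. On the left, C8 carries a formyl group, a methylene end C1 joined to it by a double bond, and C4, which is bonded to O7. O7 is bonded to S3, and S3 carries a phenyl ring and another oxygen. On the right, S3 sits on C1, and C4 is now the methylene end. So C1-S3 forms and C4-O7 breaks. C8-C4 rises to a double bond, C1-C8 drops to a single bond, and O7-S3 rises to a double bond. At the transition state, the reacting atoms C1, C8, C4, O7 and S3 form a ring of five atoms.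

How long are the forming and breaking bonds there? The optimised structure has 2.37 Å for C1-S3 and 1.89 Å for C4-O7 at the transition state. The ends of the path give the scale: C4-O7 at 1.43 Å at the reactant end of the path and C1-S3 at 1.83 Å at the product end of the path.

Bond orders and charges take the next questions. Charges are IAO charges and bond orders are Wiberg bond orders in the IAO basis, at B3LYP-D3(BJ)/def2-SVP. How much of its change has each bond made at this point? C1-S3 stands at 43% of its change in bond order at the transition state, and C4-O7 stands at 50% of its change in bond order. Where does that place the structure along the path? On average the two forming and breaking bonds stand at 46% of their change in bond order, and the transition state is central. The structure carries a synchronicity of 0.93 at the transition state, and along the path the bonds change in one stage.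

What happens to the charges on O7 and S3? Set O7 with a charge of -0.57 e at the reactant end of the path beside O7 with a charge of -0.71 e at the transition state. Then set S3 with a charge of 1.23 e at the reactant end of the path beside S3 with a charge of 1.50 e at the transition state.

Now the cost: how high is the transition state? What follows is electronic energy at ωB97M-V/def2-TZVP on geometries from B3LYP-D3(BJ)/def2-SVP in the gas phase, with each barrier counted from the minimum at the reactant end of the path, wherever nothing else is named. The calculation gives a barrier of 30.4 kcal/mol at ωB97M-V/def2-TZVP//B3LYP-D3(BJ)/def2-SVP in the gas phase, in electronic energy, above the minimum at the reactant end of the path. And where does the step end? The end of the path brings a -15.9 kcal/mol reaction energy at ωB97M-V/def2-TZVP//B3LYP-D3(BJ)/def2-SVP in the gas phase, in electronic energy, between the minima at the two ends of the path.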